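The forecaster thought of two processes tangled into one transition state on seeing this reaction: `O[CH2:9][N:2]=[C:4]=[O:3].[OH2:8]>>O[CH2:9][C:4](=[O:3])[NH:2][OH:8]`. Partner A is `[O:3]=[C:4]=[N:2][CH2:9]O`, which bears N2, O3, C4 and C9, and partner B is `[OH2:8]`, which bears H8 and O8.

I read the drawn structures before anything else. In partner A, C9 carries a hydroxyl group and is bonded to N2. N2 is doubly bonded to C4, and C4 is doubly bonded to O3. In the product C9 is bonded to C4. N2 now carries the former H8 and O8. So three bonds form: C9-C4, N2-H8 and N2-O8. Two bonds break: C9-N2 and O8-H8. N2-C4 drops to a single bond. I commit to that list.

Now I follow the forecaster. The forecaster pictured C9 leaving N2 and migrating across the nitrogen-carbon double bond to C4. The forecaster reasoned that water would deliver both O8 and H8 to N2. The forecaster reasoned that the shift would leave N2 electron-deficient. The forecaster expected such a nitrogen to insert into the oxygen-hydrogen bond of water. The forecaster judged that this insertion alone would be easy. The forecaster thought the migration would be the costly part because it would run against a very favourable rearrangement. The forecaster pictured C9 bridging N2 and C4 while C4 would still be doubly bonded to O3. From that cost the forecaster guessed the barrier. The forecaster expected C9 to sit roughly midway between N2 and C4, so C9-C4 should be long. The forecaster expected the hand-over of H8 to N2 to be partly advanced. The forecaster concluded that the transition state would be central, with the migration midway and the water addition incomplete.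

Now I turn to the calculation. Energies are given in electronic energy at M06-2X/def2-TZVP//B3LYP-D3(BJ)/def2-SVP in the gas phase, unless something else is named, and a barrier is counted from the separated molecules. I ask for the height of the climb. The calculation gives a barrier in electronic energy above the separated molecules at M06-2X/def2-TZVP//B3LYP-D3(BJ)/def2-SVP in the gas phase that comes to 89.3 kcal/mol. The blind forecast of 58.0 kcal/mol for the barrier in electronic energy above the separated molecules at M06-2X/def2-TZVP//B3LYP-D3(BJ)/def2-SVP in the gas phase lies 31.3 kcal/mol under the calculated value.

Is this structure a true saddle point? It shows a single imaginary frequency of 1523i cm-1. Which atoms carry that mode? Of the stretching of the several forming and breaking bonds in the imaginary mode, N2-H8 makes up 50%, and of the stretching of the several forming and breaking bonds in the imaginary mode, O8-H8 makes up 49%.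

Take C9-C4 now. I set C9-C4 measuring 1.52 Å at the product end of the path beside C9-C4 measuring 1.56 Å at the transition state. The forecast of 2.05 Å for C9-C4 is 0.49 Å longer than the calculated value.

Then the bond from N2 to H8. Again I place N2-H8 measuring 1.01 Å at the product end of the path beside N2-H8 measuring 1.24 Å at the transition state. The forecast of 1.35 Å for N2-H8 is 0.11 Å longer than the calculated value.

N2-O8 comes next, with N2-O8 measuring 1.39 Å at the product end of the path beside N2-O8 measuring 1.72 Å at the transition state. Two bonds must break. I begin from C9-N2 measuring 1.45 Å at the reactant end of the path and O8-H8 measuring 0.97 Å. The optimised structure then has C9-N2 measuring 2.38 Å at the transition state and O8-H8 measuring 1.16 Å.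

Now to bond orders. By bond order is meant the Wiberg bond order in the IAO basis, by charge the IAO charge, at B3LYP-D3(BJ)/def2-SVP. I still owe N2-C4 and C4-O3. The calculation has N2-C4 with a bond order of 1.25 at the transition state and C4-O3 with a bond order of 1.72.

Now the two partners. The gap from the HOMO of partner B to the LUMO of partner A at B3LYP-D3(BJ)/def2-SVP, 8.4 eV, is smaller than the gap from the HOMO of partner A to the LUMO of partner B at B3LYP-D3(BJ)/def2-SVP, 9.0 eV. Charge moves between them too: partner A has taken up 0.31 e of charge at the transition state, and partner B has given up 0.31 e of charge at the transition state.

What shape does the path take? The path runs in two stages through a single transition state, with no minimum between them. On the sequence, along the path N2-H8 lags behind C9-C4, and along the path N2-H8 lags behind C9-N2.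

How far has each bond come? C9-N2 has covered 97% of the way to its product bond order at the transition state, and C9-C4 has covered 94% of the way to its product bond order. N2-O8 has covered 80% of the way to its product bond order. O8-H8 has covered 50% of the way to its product bond order, and N2-H8 has covered 45% of the way to its product bond order. On average the several forming and breaking bonds stand at 73% of their change in bond order. The blind forecast that the transition state would be central does not hold: this is a late transition state.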